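`C[C:4]([CH:8]=[CH2:2])=[CH2:7].O=C/[CH:6]=[CH:3]/Cl>>C[C:4]1=[CH:8][CH2:2][C@@H:6](C=O)[C@H:3](Cl)[CH2:7]1`

`CC[C:4]([CH:8]=[CH2:2])=[CH2:7].O=C/[CH:6]=[CH:3]/Cl>>CC[C:4]1=[CH:8][CH2:2][C@@H:6](C=O)[C@H:3](Cl)[CH2:7]1`

Each of the two reactions drawn here, read from left to right, is a Diels-Alder reaction.

The one change sits on C4 of the diene: the methyl member has a methyl group there, the ethyl member an ethyl group. Everything else in the two drawings is the same. The diene is a four-carbon chain with two double bonds, C2-C8 and C4-C7, joined by the single bond C8-C4. The partner in both reactions is a three-carbon aldehyde with the double bond C6-C3, the formyl group on C6 and a chlorine on C3. Two bonds form: C2-C6 and C7-C3. No bond breaks. C2-C8, C4-C7 and C6-C3 each drop to a single bond, and C8-C4 rises to a double bond. The changed group stands on an inner carbon of the diene. C4 makes no new bond of its own, but two of its bonds change, and it is next to C7, one end of a new bond. Each product is a cyclohexene, with the ring running C2, C8, C4, C7, C3, C6. Its double bond is C8-C4, the methyl or ethyl group stays on C4, and C3 and C6 are stereocentres as drawn.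

Both levels use one set of geometries, optimised at B3LYP-D3(BJ)/def2-SVP; all barriers here are electronic energies in the gas phase; both members' barriers are counted from the separated molecules; a gap is called only where it is larger than 1.0 kcal/mol.

At B3LYP-D3(BJ)/def2-SVP one finds a barrier of 9.6 kcal/mol for the methyl member and of 8.5 kcal/mol for the ethyl member; between the two lies a gap of 1.1 kcal/mol, the ethyl member being the lower.

For the methyl member the barrier at B3LYP-D3(BJ)/def2-TZVP is 14.4 kcal/mol, for the ethyl member it is 13.5 kcal/mol: 0.9 kcal/mol apart, and so too close to call.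

From B3LYP-D3(BJ)/def2-SVP to B3LYP-D3(BJ)/def2-TZVP the methyl member's barrier moves by +4.8 kcal/mol and the ethyl member's by +5.0 kcal/mol; taken as the ethyl member's barrier less the methyl member's, the gap is -1.1 kcal/mol at B3LYP-D3(BJ)/def2-SVP and -0.9 kcal/mol at B3LYP-D3(BJ)/def2-TZVP, a move of 0.2 kcal/mol.

Taking the counted pairs of the class together, 3,505 pairs of 3,749 reactions, a gap moves by 0.3 kcal/mol in the median where a barrier moves by 4.1 kcal/mol (sizes alone), and by 0.7 kcal/mol or less in eight pairs of ten; where the gap is called at B3LYP-D3(BJ)/def2-SVP, in 2,051 pairs, the order holds at B3LYP-D3(BJ)/def2-TZVP in 1,809, turns in 2 and is too close to call in 240; this pair is among those counted.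

When a further pair of the class is taken up, what the gap is at B3LYP-D3(BJ)/def2-SVP serves as the estimate at B3LYP-D3(BJ)/def2-TZVP, and eight of ten stay within 0.7 kcal/mol of that; a single barrier is another matter: its median move, 4.1 kcal/mol, is at least twice the gap's, 0.3 kcal/mol; what is counted is what the change of level does to a pair's gap, not the error of either level.

This pair's gap moves by 0.2 kcal/mol, within the allowance of 0.7 kcal/mol; and the order that is called at B3LYP-D3(BJ)/def2-SVP cannot be called at B3LYP-D3(BJ)/def2-TZVP.

How often such an estimate holds was counted on some computed cases of the class; for further cases it may hold less often.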